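`c1ccc([C:3]([O:8][CH2:9][CH:5]=[CH2:1])=[S:7])nc1`

The ring to watch has six atoms, S7, C3, O8, C9, C5 and C1, and the reaction as drawn marks each of them: `c1ccc([C:3]([O:8][CH2:9][CH:5]=[CH2:1])=[S:7])nc1>>c1ccc([C:3](=[O:8])[S:7][CH2:1][CH:5]=[CH2:9])nc1`. On the left, O8 holds the three-carbon allylic chain through C9, and S7 is doubly bonded to C3. On the right, S7 holds that chain through C1, and O8 is the doubly bonded atom on C3. The pyridine ring stays on C3 throughout and takes no part in the change. Reading across the arrow, S7-C1 forms and O8-C9 breaks. C3-O8 rises to a double bond and S7-C3 drops to a single bond. In the chain, C9-C5 rises to a double bond and C5-C1 drops to a single bond. The step drawn here, read from left to right, is a concerted [3,3] rearrangement of an O-allylic thiono compound to the S-allylic thiolo compound. In the calculation, the six atoms of the ring form a chair at the saddle point.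

How high is the barrier to this shift? Which number deserves that name, when one saddle point can be quoted in several kinds of energy and at several levels? Where does the step end?

The level is ωB97M-V/def2-TZVP//B3LYP-D3(BJ)/def2-SVP in the gas phase and the energies are given in electronic energy, unless something else is named; a barrier is counted from the reactant at its lowest located minimum. The calculation gives a 32.0 kcal/mol barrier in electronic energy above the reactant at its lowest located minimum at ωB97M-V/def2-TZVP//B3LYP-D3(BJ)/def2-SVP in the gas phase. Zero-point energy is the first correction, and with it the step has a 30.6 kcal/mol barrier in electronic energy with zero-point energy above the reactant at its lowest located minimum at ωB97M-V/def2-TZVP//B3LYP-D3(BJ)/def2-SVP in the gas phase. The enthalpy of activation is the enthalpy difference between the transition state and the reactant, with zero-point and thermal motion counted in. Here the step has a 30.3 kcal/mol barrier in enthalpy above the reactant at its lowest located minimum at ωB97M-V/def2-TZVP//B3LYP-D3(BJ)/def2-SVP in the gas phase. Free energy comes next, as a 31.6 kcal/mol barrier in free energy (harmonic, 1 atm) above the reactant at its lowest located minimum at ωB97M-V/def2-TZVP//B3LYP-D3(BJ)/def2-SVP in the gas phase. A different handling of the low modes brings a 31.2 kcal/mol barrier in free energy (low modes after Grimme, 1 atm) above the reactant at its lowest located minimum at ωB97M-V/def2-TZVP//B3LYP-D3(BJ)/def2-SVP in the gas phase. A change of standard state brings a 31.6 kcal/mol barrier in free energy (harmonic, 1 M) above the reactant at its lowest located minimum at ωB97M-V/def2-TZVP//B3LYP-D3(BJ)/def2-SVP in the gas phase, and for the low-mode treatment a 31.2 kcal/mol barrier in free energy (low modes after Grimme, 1 M) above the reactant at its lowest located minimum at ωB97M-V/def2-TZVP//B3LYP-D3(BJ)/def2-SVP in the gas phase.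

The same steps can also be taken at the level of the geometries. There, going from electronic energy to electronic energy with zero-point energy at B3LYP-D3(BJ)/def2-SVP in the gas phase lowers the barrier, counted from the reactant at its lowest located minimum, by 1.4 kcal/mol. Then going from electronic energy to enthalpy at B3LYP-D3(BJ)/def2-SVP in the gas phase lowers the barrier, counted from the reactant at its lowest located minimum, by 1.7 kcal/mol. For free energy, going from electronic energy to free energy (harmonic, 1 atm) at B3LYP-D3(BJ)/def2-SVP in the gas phase moves the barrier, counted from the reactant at its lowest located minimum, by 0.4 kcal/mol, which counts as about the same.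

What happens if the structures stay put and only the method for the energy changes? On the geometries optimised at B3LYP-D3(BJ)/def2-SVP, the saddle point's and those of the minima on both sides, the barrier in electronic energy above the reactant at its lowest located minimum in the gas phase comes to 28.1 kcal/mol at B3LYP-D3(BJ)/def2-SVP, 33.1 kcal/mol at M06-2X/def2-TZVP, 29.6 kcal/mol at PBE0-D3(BJ)/def2-TZVP, 31.2 kcal/mol at ωB97X-D/6-311+G(d,p) and 32.0 kcal/mol at ωB97M-V/def2-TZVP. Taking these in turn, in electronic energy in the gas phase, the change from B3LYP-D3(BJ)/def2-SVP to M06-2X/def2-TZVP//B3LYP-D3(BJ)/def2-SVP raises the barrier, counted from the reactant at its lowest located minimum, by 5.0 kcal/mol. Next, in electronic energy in the gas phase, the change from B3LYP-D3(BJ)/def2-SVP to PBE0-D3(BJ)/def2-TZVP//B3LYP-D3(BJ)/def2-SVP raises the barrier, counted from the reactant at its lowest located minimum, by 1.5 kcal/mol. And in electronic energy in the gas phase, the change from B3LYP-D3(BJ)/def2-SVP to ωB97X-D/6-311+G(d,p)//B3LYP-D3(BJ)/def2-SVP raises the barrier, counted from the reactant at its lowest located minimum, by 3.1 kcal/mol.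

A continuum solvent comes in at the end. Going from the gas phase to a conductor-like polarizable continuum model of acetonitrile at B3LYP-D3(BJ)/def2-SVP, in electronic energy, lowers the barrier, counted from the reactant at its lowest located minimum, by 1.8 kcal/mol. And going from the gas phase to the SMD (solvation model based on density) continuum model of acetonitrile at B3LYP-D3(BJ)/def2-SVP, in electronic energy, lowers the barrier, counted from the reactant at its lowest located minimum, by 1.8 kcal/mol.

The step shows a -9.5 kcal/mol reaction energy in electronic energy between the minima at the two ends of the path at B3LYP-D3(BJ)/def2-SVP in the gas phase. It also shows a -12.1 kcal/mol reaction energy in electronic energy between the minima at the two ends of the path at ωB97M-V/def2-TZVP//B3LYP-D3(BJ)/def2-SVP in the gas phase.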